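I start with what the forecaster had in front of it. It saw the structures, the bonds that change, the level, the medium and what was asked. It saw no number of the calculation. I take the same view, and the drawing comes first: `CC[N:5]=[N+:6]=[N-:9].c1ccc(C[C:4]#[CH:8])nc1>>CC[n:5]1[n:6][n:9][cH:8][c:4]1Cc1ccccn1`. As drawn, from left to right, this step is a 1,3-dipolar cycloaddition of an azide to an alkyne. Partner A is `CC[N:5]=[N+:6]=[N-:9]`, which bears N5, N6 and N9, and partner B is `[CH:8]#[C:4]Cc1ccccn1`, which bears C4 and C8.

I read the labels with care. Partner A is a chain of three nitrogens. N5 carries the ethyl group, N6 carries the formal plus charge and N9 is the terminal atom with the formal minus charge. Partner B has the triple bond between C4 and C8. C8 carries a hydrogen. C4 carries a methylene group, and that methylene links to the pyridine ring at the carbon next to the ring nitrogen. Two bonds form: N5-C4 and N9-C8. The product ring holds five atoms: N5, N6, N9, C8 and C4. N5 and C4 are neighbours in that ring, so the ethyl group and the methylene group stand on adjacent ring atoms. I commit to that reading and move on.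

Now the forecaster's reasoning, in short. The forecaster judged partner B to be a plain alkyl alkyne. It reasoned that the pyridine ring lay out of conjugation with the triple bond. It thought the ethyl group on N5 was electronically innocent. The forecaster concluded that such unactivated partners should react slowly and need heating. The alkyne substituent would stand next to the ethyl-bearing nitrogen. The forecaster thought that neighbourhood would add a penalty. Its barrier should therefore sit above the value for a bare alkyne.

Then the shape of the saddle point. The forecaster assumed a fairly exothermic step. Such a step should have an early transition state with both new bonds still long. It expected N9-C8 to be the shorter of the two. The forecaster reasoned that C8 was unsubstituted and that N9 was the more electrophilic end of the azide. N5-C4 should stay longer, with a weaker electronic match at that end.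

That is the whole forecast, and I turn to the calculation. How does the path run? The path runs in one stage. Now the energies: unless something else is named, an energy here is an electronic energy with zero-point energy at ωB97M-V/def2-TZVP on geometries from B3LYP-D3(BJ)/def2-SVP in the gas phase and a barrier is counted from the complex of the two partners. I look at the frontier orbitals of the two partners. The calculation has a gap of 6.1 eV from the HOMO of partner A to the LUMO of partner B at B3LYP-D3(BJ)/def2-SVP and a gap of 6.3 eV from the HOMO of partner B to the LUMO of partner A at B3LYP-D3(BJ)/def2-SVP.

What does the saddle point cost each partner? I take the separated molecules as my start. The 18.9 kcal/mol of electronic energy to distort partner A, the 8.6 kcal/mol of electronic energy to distort partner B and the electronic interaction energy of -16.6 kcal/mol between them add up to the barrier of 10.9 kcal/mol in electronic energy above the separated molecules at B3LYP-D3(BJ)/def2-SVP in the gas phase. I switch kind of energy and starting point now. The computed climb is a barrier of 23.3 kcal/mol at ωB97M-V/def2-TZVP//B3LYP-D3(BJ)/def2-SVP in the gas phase, in electronic energy with zero-point energy, above the complex of the two partners. The blind forecast of 26.0 kcal/mol for the barrier in electronic energy with zero-point energy above the complex of the two partners at ωB97M-V/def2-TZVP//B3LYP-D3(BJ)/def2-SVP in the gas phase came out 2.7 kcal/mol too high. The far end of the path comes with a reaction energy of -67.0 kcal/mol at ωB97M-V/def2-TZVP//B3LYP-D3(BJ)/def2-SVP in the gas phase, in electronic energy with zero-point energy, between the minima at the two ends of the path.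

Next I go to the geometry of the saddle point, one new bond at a time. The optimised structure has an N5-C4 distance of 2.21 Å at the transition state. The forecast of 2.35 Å for N5-C4 came out 0.14 Å too long, which counts as a hit. For the other new bond it has an N9-C8 distance of 2.13 Å. The forecast of 2.20 Å for N9-C8 came out 0.07 Å too long, which counts as a hit. The closed ring has an N5-C4 distance of 1.36 Å at the product end of the path and an N9-C8 distance of 1.36 Å.

I turn to bond orders and charges: by bond order is meant the Wiberg bond order in the IAO basis, by charge the IAO charge, at B3LYP-D3(BJ)/def2-SVP. Charge comes first. Partner A has taken up 0.03 e of charge at the transition state, and partner B has given up 0.03 e of charge at the transition state. The new bonds stand at N5-C4 with a bond order of 0.26 at the transition state and N9-C8 with a bond order of 0.32. The bonds of the old framework show N5-N6 with a bond order of 1.48, N6-N9 with a bond order of 2.07 and C4-C8 with a bond order of 2.53. How far along is the step at this point? N5-C4 has made 20% of its change in bond order, and N9-C8 has made 24% of its change in bond order. The two forming bonds have made 22% of their change in bond order on average. The blind forecast that the transition state would be early holds: the saddle point is early.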